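The ring of atoms in which the bonds change is the place to start, and the reaction as drawn holds all of them: `COC(=O)[C:2]#[N+:5][N-:9]C.C[C:7]#[C:8]C(F)F>>COC(=O)[c:2]1[n:5][n:9](C)[c:7](C)[c:8]1C(F)F`. At the saddle point C2, N5, N9, C7 and C8 form a ring of five atoms.

Which bonds have to change? On the left, C2 bears the ester group and is drawn with a triple bond to N5. N5 carries a formal positive charge, and its neighbour N9 carries a formal negative charge and a methyl group. The other partner has a triple bond between C7, which bears a methyl group, and C8, which bears the difluoromethyl group. Two bonds form: C2-C8 and N9-C7. As drawn, from left to right, this step is a 1,3-dipolar cycloaddition of a nitrile imine to an alkyne.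

On which geometries do the energies stand? The saddle point and the minima on both sides were optimised at B3LYP-D3(BJ)/def2-SVP, in gas phase, and every other level here is a single point on those geometries. Two questions remain open: what the barrier comes to at each level, and how far the number differs from one level to the next. Unless something else is named, barriers are counted from the complex of the two partners and given in electronic energy, in the gas phase, at B3LYP-D3(BJ)/def2-SVP.

What does going from the geometry's own level to ωB97M-V/def2-TZVP do to the barrier? From B3LYP-D3(BJ)/def2-SVP to ωB97M-V/def2-TZVP//B3LYP-D3(BJ)/def2-SVP the barrier, counted from the complex of the two partners, moves by 0.6 kcal/mol: the two values count as about the same; both barriers are in electronic energy in the gas phase.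

And what does going to ωB97X-D/def2-TZVP do? From B3LYP-D3(BJ)/def2-SVP to ωB97X-D/def2-TZVP//B3LYP-D3(BJ)/def2-SVP the barrier, counted from the complex of the two partners, rises by 2.0 kcal/mol; both barriers are in electronic energy in the gas phase.

How high is the barrier itself at each level? On the geometries optimised at B3LYP-D3(BJ)/def2-SVP, the saddle point's and those of the minima on both sides, the barrier in electronic energy above the complex of the two partners in the gas phase comes to 12.9 kcal/mol at B3LYP-D3(BJ)/def2-SVP, 13.5 kcal/mol at ωB97M-V/def2-TZVP and 14.9 kcal/mol at ωB97X-D/def2-TZVP.

One question is left: what energy separates the two ends of the whole step? The geometry's own level gives a reaction energy of -106.6 kcal/mol between the minima at the two ends of the path, in electronic energy at B3LYP-D3(BJ)/def2-SVP in the gas phase. The first single point brings a reaction energy of -112.1 kcal/mol between the minima at the two ends of the path, in electronic energy at ωB97M-V/def2-TZVP//B3LYP-D3(BJ)/def2-SVP in the gas phase. The second brings a reaction energy of -110.9 kcal/mol between the minima at the two ends of the path, in electronic energy at ωB97X-D/def2-TZVP//B3LYP-D3(BJ)/def2-SVP in the gas phase.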